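I start at the reactant end. Two separate molecules, and no new bond between them yet. I write the whole thing down: `CC/[CH:7]=[N+:2](/C)[CH2-:3].COC[N:8]=[CH2:6]>>CC[C@H:7]1[N:2](C)[CH2:3][CH2:6][N:8]1COC`. As drawn, from left to right, this step is a 1,3-dipolar cycloaddition of an azomethine ylide to an imine.

I take the left molecule, `[CH2-:3]/[N+:2](C)=[CH:7]\CC`. N2 carries a methyl group and a formal positive charge. It has a double bond to C7 and a single bond to C3. C7 carries an ethyl group and one hydrogen. C3 is a methylene end with a formal negative charge.

Now the other molecule, `[CH2:6]=[N:8]COC`. N8 has a double bond to C6, and C6 is a methylene end. N8 also carries the methoxymethyl group.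

Then the right side, `CC[C@H:7]1[N:2](C)[CH2:3][CH2:6][N:8]1COC`. I walk round its ring: C7, N2, C3, C6, N8, and back to C7. That is a ring of five atoms. C7 keeps its ethyl group, N2 keeps its methyl group, and N8 keeps its methoxymethyl group. No formal charge remains.

So I count what must change. C7 meets N8, and C3 meets C6. Two bonds form: C7-N8 and C3-C6. C7-N2 drops to a single bond. N8-C6 drops to a single bond. I commit to that count.

That settles the drawing. Now the terms I work in. The charges are IAO charges and the bond orders are of Wiberg's kind, in the IAO basis. Unless something else is named, an energy here is an electronic energy at B3LYP-D3(BJ)/def2-SVP in the gas phase and a barrier is counted from the complex of the two partners. The path computed for this step runs through the exo saddle point, though the endo one is lower in energy.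

Where does the transition state lie? The transition state comes at 28% of the stretch of the path in which the bonds change.

How do the bond orders place it, early or late? Early or late is judged here by the bond orders: on average the two forming bonds have come 24% of their way at the transition state (early under 40%, late over 60%), which makes it early; the place on the way, in per cent of the stretch, is a second measure.

The path has a single stage.

And how high is the transition state? I get a barrier of 2.4 kcal/mol at B3LYP-D3(BJ)/def2-SVP in the gas phase, in electronic energy, above the complex of the two partners. Beside it stands a barrier of 3.8 kcal/mol at ωB97M-V/def2-TZVP//B3LYP-D3(BJ)/def2-SVP in the gas phase, in electronic energy, above the complex of the two partners.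

Now I turn to C7-N8 and C3-C6, the two bonds being made. At 51% of the stretch of the path in which the bonds change, the electronic energy at B3LYP-D3(BJ)/def2-SVP in the gas phase is 3.2 kcal/mol below the complex of the two partners, with C7-N8 at 2.37 Å (bond order 0.41), C3-C6 at 1.88 Å (0.72).

Then I look at C7-N8 and C3-C6 once more. At 98% of that stretch the energy is -39.2 kcal/mol, with C7-N8 at 1.68 Å (bond order 0.86), C3-C6 at 1.56 Å (0.97).

From the point at 98% of that stretch the energy has 11.7 kcal/mol yet to fall to the minimum at the product end of the path.

The step has a -50.9 kcal/mol reaction energy at B3LYP-D3(BJ)/def2-SVP in the gas phase, in electronic energy, between the minima at the two ends of the path.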